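In `C[C:1]#[N+:5][S-:8].CCO[CH:7]=[C:4](C)C>>CCO[C@@H:7]1[S:8][N:5]=[C:1](C)[C:4]1(C)C`, C1-C4 and S8-C7 have to be made, C1-N5 and C4-C7 change their order, and no bond breaks outright. As drawn, from left to right, this step is a 1,3-dipolar cycloaddition of a nitrile sulfide to an alkene.

One reactant, `C[C:1]#[N+:5][S-:8]`, is an unbranched chain of four heavy atoms: a methyl carbon, C1, N5 and S8. C1 is triply bonded to N5, and N5 is singly bonded to S8. N5 bears a formal positive charge, S8 bears a formal negative charge, and N5 carries no substituent. Besides N5, C1 is bonded only to its methyl group, and S8 is terminal. The two reacting ends of this chain are C1 and S8, with N5 between them.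

The other reactant, `CCO[CH:7]=[C:4](C)C`, is a trisubstituted alkene with C4-C7 as its double bond. C7 carries one hydrogen and an ethoxy group, attached through oxygen. C4 carries two methyl groups and no hydrogen. As drawn, the carbon end of the chain joins the dimethyl-substituted alkene carbon, and the sulfur end joins the alkene carbon with the ethoxy group.

The product, `CCO[C@@H:7]1[S:8][N:5]=[C:1](C)[C:4]1(C)C`, contains a new five-membered ring made up of C7, S8, N5, C1 and C4, and it has no formal charges. C1-N5 is drawn there as a double bond, and C4-C7 drops to a single bond. C1 keeps its methyl group, C4 is now a quaternary carbon with two methyl groups, and C7 is a stereocentre bearing hydrogen, the ethoxy group and S8.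

The geometries come from B3LYP-D3(BJ)/def2-SVP; the barriers, electronic energies in the gas phase, count from the separated molecules. This step's barrier reads 15.2 kcal/mol at B3LYP/def2-SVP and 5.3 kcal/mol at B3LYP-D3(BJ)/def2-SVP, a move by -9.9 kcal/mol. Eight of ten of the 453 steps of its class computed alike show a move between -11.5 kcal/mol and -7.5 kcal/mol, with a median of -9.6 kcal/mol: this step lies inside that span. A next step of this class computed alike: its barrier at B3LYP/def2-SVP plus the class's median, give or take 2.1 kcal/mol, is what to expect at B3LYP-D3(BJ)/def2-SVP: it held in eight of ten or more of these steps. Tried on this step: 5.6 kcal/mol expected, 5.3 kcal/mol found at B3LYP-D3(BJ)/def2-SVP: off by 0.3 kcal/mol, inside the allowance.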